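How high is the barrier for this step, and how long are the two new carbon-carbon bonds at the transition state?

Let us begin with the forecaster's thought on seeing this reaction, `Oc1cc(oc(c1C(=O)/[CH:1]=[CH:8]/c1ccc(cc1)C)=O)C.[CH:2]1[CH:9]=[CH:6]C[CH:3]=1.FC(c1cc(cc(NC(=S)NC2CCCCC2)c1)C(F)(F)F)(F)F>>o1c(c(C([C@@H:1]2[C@@H:3]3[CH:2]=[CH:9][C@H:6]([C@H:8]2c2ccc(C)cc2)C3)=O)c(O)cc1C)=O.C1(CCCCC1)NC(=S)Nc1cc(C(F)(F)F)cc(c1)C(F)(F)F`: the thiourea should bind the carbonyl oxygens and should come out unchanged. The reaction is a Diels-Alder reaction of an unsaturated carbonyl compound with a thiourea beside it. The forecaster had the drawings, the bonds that change, the method and the questions, but no number.

Now follow that reasoning patiently. The forecaster reasoned that the ring hydroxyl group and the thiourea would both activate the carbonyl. It reasoned that this activation would put the largest orbital coefficient on C8. The forecaster concluded that the diene should therefore attack C8 first. The forecaster argued that negative charge would flow toward the carbonyl, and that C1 would stay partly enolate-like, which should delay bonding there. The forecaster judged that the lost conjugation of the aryl group would work a little against this, while the para-methylphenyl group could stabilise developing positive character at C8. It expected marked asynchronicity, with C8-C6 clearly more advanced than C1-C3.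

The barrier needed a separate argument. The forecaster reasoned that the diene would be reactive and pre-organised, while the dienophile should be sluggish, because its aryl conjugation would be lost. The forecaster argued that activation of the carbonyl would lower the barrier somewhat. It assumed that the partners would lie associated and stabilised beforehand, which should add to the barrier.

Now we can open the calculation. Both energies and geometries stem from a neural network potential named OrbMol v2. The potential mimics ωB97M-V/def2-TZVPD. Energies and geometries both carry a correction from a small network trained on similar steps at the potential's target DFT level. The scale is gas-phase electronic energy, from the starting minimum; at the start of the path the molecules lie together as one complex.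

Take the energy of the step first. The climb comes out as a barrier of 18.2 kcal/mol. The blind forecast of 16.0 kcal/mol for the barrier turned out 2.2 kcal/mol too low. For the step as a whole, the calculation finds a reaction energy that comes to -18.9 kcal/mol, between the path's two minima, the products lying together as one complex. Just one starting conformer and arrangement of the partners was followed.

Next, look at the bonds one picture at a time. Wiberg bond orders stem from GFN2-xTB. At the transition state, the two new bonds carry a bond order of 0.39 for C8-C6 in the transition structure and a bond order of 0.22 for C1-C3. The bonds drawn double in the reactant show a bond order of 1.39 for C8-C1, a bond order of 1.42 for C6-C9 and a bond order of 1.50 for C2-C3. The bond between C9 and C2 has a bond order of 1.40 for C9-C2.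

In the product, the optimised structure shows a C8-C6 distance of 1.57 Å in the path's last minimum and C1-C3 at 1.57 Å at the product end.

That leaves the distances you asked about. The saddle point has C8-C6 measuring 2.08 Å. The forecast of 2.10 Å for C8-C6 came out 0.02 Å too long. The second new bond appears with C1-C3 of length 2.36 Å in the transition structure. The guess of 2.60 Å for C1-C3 ended up 0.24 Å too long. Not drawn is a hydrogen bond at all three points, from a hydrogen on nitrogen of the aryl cyclohexyl thiourea to a carbonyl oxygen (two bonds from C1). The carbonyl group on the alkene lies under the diene (endo), and the other approach is not told here.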